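In this case the forecaster worked from the structures, the bonds that change, the level and the medium, and it saw no number from the calculation: no energy, no length, no charge. Its whole starting point was one drawn step. That step is `c1cnc[c:2]([C:6](=[O:3])[N-:9][Br:1])c1>>c1cnc[c:2]([N:9]=[C:6]=[O:3])c1.[Br-:1]`. The step drawn here, read from left to right, is a Hofmann rearrangement of an N-haloamide anion to an isocyanate and a halide ion. In the reactant a six-membered pyridine ring carries at C2 the carbonyl carbon C6, which holds O3 and the anionic nitrogen N9, and N9 bears Br1. In the products N9 stands on C2 and is joined to C6, which keeps O3, while the bromine has left as bromide. Three bonds are drawn as forming or breaking: C2-N9 forms, C2-C6 breaks and N9-Br1 breaks.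

The forecaster reasoned that the ring carbon could bridge C6 and N9 and spread the electron deficiency developing at nitrogen into the ring. The pyridine nitrogen should weaken that bridging somewhat and should push the barrier up. The anionic nitrogen should push electron density toward the bromine and should ease the departure of bromide. The forecaster concluded that these two effects would balance into one figure for the barrier. For C2-N9 the forecaster expected a length beyond that of a finished single bond yet clearly in bonding range. N9-Br1 was expected to be plainly stretched, since charge would have to flow onto bromine to trigger migration. The transition state should sit centrally along the path, with bond making and loss of the leaving group both partial.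

The energies come first. Unless something else is named, an energy here is an electronic energy at M06-2X/def2-TZVP on geometries from B3LYP-D3(BJ)/ma-def2-SVP (with p functions on hydrogen) in a conductor-like polarizable continuum model of water, and a barrier is counted from the minimum at the reactant end of the path; the geometries were optimised in that medium too. One question is how much the surrounding continuum contributes to the climb. Going from the gas phase to a conductor-like polarizable continuum model of dichloromethane at B3LYP-D3(BJ)/ma-def2-SVP (with p functions on hydrogen), both on the geometries optimised in a conductor-like polarizable continuum model of water, in electronic energy, lowers the barrier, counted from the reactant at its lowest located minimum, by 4.6 kcal/mol. Going from the gas phase to a conductor-like polarizable continuum model of water at B3LYP-D3(BJ)/ma-def2-SVP (with p functions on hydrogen), both on the geometries optimised in a conductor-like polarizable continuum model of water, in electronic energy, lowers the barrier, counted from the reactant at its lowest located minimum, by 5.6 kcal/mol. Now the height of the climb itself. With the saddle point and the minima on both sides kept as optimised at B3LYP-D3(BJ)/ma-def2-SVP (with p functions on hydrogen), the barrier in electronic energy above the minimum at the reactant end of the path in a conductor-like polarizable continuum model of water comes to 17.1 kcal/mol at B3LYP-D3(BJ)/ma-def2-SVP (with p functions on hydrogen), 16.1 kcal/mol at B3LYP-D3(BJ)/def2-TZVP, 18.6 kcal/mol at PBE0-D3(BJ)/def2-TZVP, 21.0 kcal/mol at ωB97M-V/def2-TZVP and 20.7 kcal/mol at M06-2X/def2-TZVP. The blind forecast of 23.0 kcal/mol for the barrier in electronic energy above the minimum at the reactant end of the path at M06-2X/def2-TZVP//B3LYP-D3(BJ)/ma-def2-SVP (with p functions on hydrogen) in a conductor-like polarizable continuum model of water was 2.3 kcal/mol too high. Over the whole step the calculation has a -41.2 kcal/mol reaction energy in electronic energy between the minima at the two ends of the path at M06-2X/def2-TZVP//B3LYP-D3(BJ)/ma-def2-SVP (with p functions on hydrogen) in a conductor-like polarizable continuum model of water.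

The saddle point itself comes next, and the optimised structure has a single imaginary frequency of 485i cm-1. Of the stretching of the three forming and breaking bonds in the imaginary mode, C2-N9 makes up 51%, and of the stretching of the three forming and breaking bonds in the imaginary mode, N9-Br1 makes up 41%. The new bond to the ring shows C2-N9 measuring 1.39 Å at the product end of the path, against C2-N9 measuring 1.91 Å at the transition state. The forecast of 1.95 Å for C2-N9 was 0.04 Å too long, which counts as a hit. The bond to bromine starts with N9-Br1 measuring 1.93 Å at the reactant end of the path and stands at N9-Br1 measuring 2.56 Å at the transition state. The forecast of 2.30 Å for N9-Br1 was 0.26 Å too short. The carbon-carbon bond that has to break starts with C2-C6 measuring 1.52 Å at the reactant end of the path and shows C2-C6 measuring 1.62 Å at the transition state.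

Lengths give one view of the saddle point, and electron counts give another. The bond orders are of Wiberg's kind, in the IAO basis and the charges are IAO charges, at B3LYP-D3(BJ)/ma-def2-SVP (with p functions on hydrogen). The three bonds that form or break show a bond order of 0.36 for C2-N9 at the transition state, a bond order of 0.65 for C2-C6 and a bond order of 0.31 for N9-Br1. Within the emerging isocyanate unit the calculation has a bond order of 1.65 for C6-N9 and a bond order of 1.59 for O3-C6. On the departing atom there is a charge of -0.06 e on Br1 at the reactant end of the path beside a charge of -0.70 e on Br1 at the transition state. The nitrogen carries a charge of -0.58 e on N9 at the reactant end of the path beside a charge of -0.35 e on N9 at the transition state.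

How far has each bond come at that point? N9-Br1 has made 67% of its change in bond order. C2-N9 has made 33% of its change in bond order. C2-C6 has made 32% of its change in bond order. Along the path the bonds change in one stage, and along the path N9-Br1 changes before C2-N9. On average the three forming and breaking bonds stand at 44% of their change in bond order at the transition state. The blind forecast that the transition state would be central holds: the transition state is central.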